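`O=C1CC[N+:8](=[CH2:9])[N-:1]1.CC(=O)O[CH:5]=[CH2:6]>>CC(=O)O[C@H:5]1[CH2:9][N:8]2CCC(=O)[N:1]2[CH2:6]1`

`O=C1CC[N+:8](=[CH2:9])[N-:1]1.C[CH:5]=[CH2:6]>>C[C@@H:5]1[CH2:9][N:8]2CCC(=O)[N:1]2[CH2:6]1`

The two reactions drawn here belong to one class: read from left to right, each is a 1,3-dipolar cycloaddition of an azomethine imine to an alkene.

The single change between the two structures stands on C5 of the alkene: the acetoxy member bears an acetoxy group there, attached through its ester oxygen, and the methyl member bears a methyl group. C5 is itself a reacting atom, one that gains a bond, and C6 at the other alkene end is a bare methylene. The azomethine imine partner is common to both members. It is a five-membered ring built from N1, N8, two methylene carbons and a carbonyl carbon; N1 stands next to that carbonyl and carries the formal negative charge, while N8 carries the formal positive charge and a double bond to the exocyclic methylene carbon C9. In both members two bonds form, C9-C5 and N1-C6, and none is drawn as breaking. C9-N8 drops to a single bond, and C5-C6 drops to a single bond. Each product is neutral and holds two fused five-membered rings that share N1 and N8: the original ring and a new one of N1, N8, C9, C5 and C6. The acetoxy or methyl group remains on C5, now a stereocentre with one configuration drawn.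

Either member's barrier starts from the separated molecules; every barrier below is computed at B3LYP-D3(BJ)/def2-SVP in the gas phase; both kinds of energy rest on the geometries computed at B3LYP-D3(BJ)/def2-SVP, and the harmonic frequencies are computed there too; at 1.0 kcal/mol or less a gap counts as too close to call; for the free energies every molecule counts as an ideal gas at 1 atm and 298.15 K; the free energy, unlike the electronic energy, counts that two separate molecules give up free motion to reach one saddle point. Each member's transition state is the endo one; the exo paths are not compared here.

In electronic energy, the acetoxy member has a barrier of 5.7 kcal/mol and the methyl member one of 7.9 kcal/mol, a gap of 2.2 kcal/mol with the acetoxy member as the lower.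

The acetoxy member's barrier stands at 21.0 kcal/mol and the methyl member's at 22.9 kcal/mol in free energy; between the two lies a gap of 1.9 kcal/mol, the acetoxy member being the lower.

The barriers move by +15.3 kcal/mol for the acetoxy member and by +15.0 kcal/mol for the methyl member between electronic energy and free energy: the gap (the methyl member's barrier less the acetoxy member's) goes from +2.2 kcal/mol to +1.9 kcal/mol and so moves by 0.3 kcal/mol.

Across 94 counted pairs of 113 reactions in this class, the same change of the kind of energy moves a barrier by 15.2 kcal/mol in the median and a pair's gap by 0.5 kcal/mol, sizes without sign; eight of ten gaps move by 1.0 kcal/mol or less; of the 63 pairs with a called gap in electronic energy the order is the same in free energy for 57, the other way round for none and too close to call for 6; this pair is one of those counted.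

For a further pair of this class, what the gap is in electronic energy serves as the estimate in free energy, and eight of ten stay within 1.0 kcal/mol of that; against a gap's 0.5 kcal/mol, a barrier's own median move is 15.2 kcal/mol: twice as much or more; what is counted is what the change of the kind of energy does to a pair's gap, not the error of the harmonic treatment.

This pair's gap moves by 0.3 kcal/mol, within the allowance of 1.0 kcal/mol; the pair's order holds: the acetoxy member has the lower barrier in electronic energy and in free energy.

How often such an estimate holds was counted on some computed cases of the class; for further cases it may hold less often.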